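Which carbon of the alkyne `Cl[C:5]#[CH:6]`, the one bearing chlorine or the one bearing hydrogen, bonds to oxygen along the path with the lower barrier when the nitrone `CC[N+:2](=[CH2:3])[O-:9]` adds across the triple bond?

The answer starts from the atoms. In the nitrone, N2 carries the ethyl group and a formal positive charge. It is double-bonded to the methylene end C3 and single-bonded to O9, which carries a formal negative charge. The outer atoms of this chain are C3 and O9, one on each side of N2. In the alkyne, C5 bears the chlorine, C6 bears the hydrogen, and a triple bond joins the two. Two bonds form in either case, one from C3 to an alkyne carbon and one from O9 to the other, and a ring of five atoms closes, made of N2, C3, C5, C6 and O9.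

The fork lies in which carbon goes where. The substituted carbon at oxygen path is drawn `CC[N+:2](=[CH2:3])[O-:9].Cl[C:5]#[CH:6]>>CC[N:2]1[CH2:3][CH:6]=[C:5](Cl)[O:9]1`. Here C3-C6 forms and O9-C5 forms, and the product `CC[N:2]1[CH2:3][CH:6]=[C:5](Cl)[O:9]1` has chlorine on the ring carbon bonded to O9. The substituted carbon at carbon path is drawn `CC[N+:2](=[CH2:3])[O-:9].Cl[C:5]#[CH:6]>>CC[N:2]1[CH2:3][C:5](Cl)=[CH:6][O:9]1`. Here C3-C5 forms and O9-C6 forms, and the product `CC[N:2]1[CH2:3][C:5](Cl)=[CH:6][O:9]1` has chlorine on the ring carbon bonded to C3. On both paths C3-N2 drops to a single bond and the triple bond C5-C6 becomes a double bond.

Three questions stay open. How far have the new bonds come at each transition state? How high is each barrier? And where do the two transition states differ?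

One convention comes in here: by bond order is meant the Wiberg bond order in the IAO basis, by charge the IAO charge, at B3LYP-D3(BJ)/def2-SVP. In both transition states the reacting atoms form a ring of five atoms. How far has each new bond come when C5 heads for O9? C3-C6 stands at 31% of its change in bond order at the transition state of the substituted carbon at oxygen path, and O9-C5 stands at 26% of its change in bond order. And when C5 heads for C3? C3-C5 stands at 33% of its change in bond order at the transition state of the substituted carbon at carbon path, and O9-C6 stands at 26% of its change in bond order. Placed on the whole path, the transition state is early in both paths.

Heights come next. For the energies, unless something else is named, barriers are counted from the separated molecules and given in electronic energy, in the gas phase, at ωB97M-V/def2-TZVP//B3LYP-D3(BJ)/def2-SVP. Both paths start from the same nitrone and alkyne. Set side by side, going from the substituted carbon at carbon path to the substituted carbon at oxygen path lowers the barrier in electronic energy above the separated molecules at ωB97M-V/def2-TZVP//B3LYP-D3(BJ)/def2-SVP in the gas phase by 1.2 kcal/mol, from 13.6 kcal/mol to 12.4 kcal/mol. On the fork at C5 and C6, the substituted carbon at oxygen path is favoured over the substituted carbon at carbon path, of the paths computed.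

Where, then, do the two transition states differ? Take the nitrone atoms C3 and O9. The two paths are about the same in the charge on C3 and the charge on O9, all at the transition state. Now the alkyne carbons, where the two new bonds end. One transition state carries a charge of -0.29 e on C6 at the transition state of the substituted carbon at oxygen path and a charge of -0.06 e on C5. The other carries a charge of -0.18 e on C6 at the transition state of the substituted carbon at carbon path and a charge of -0.15 e on C5.

The two ring products come into view as well. Between them, the reaction energy in electronic energy between the separate, relaxed molecules of the two sides at ωB97M-V/def2-TZVP//B3LYP-D3(BJ)/def2-SVP in the gas phase on the substituted carbon at carbon path, -54.8 kcal/mol, is higher than that on the substituted carbon at oxygen path, -56.3 kcal/mol. Last come the two barriers at the level of the geometries: the barrier in electronic energy above the separated molecules at B3LYP-D3(BJ)/def2-SVP in the gas phase on the substituted carbon at carbon path, 8.5 kcal/mol, and that on the substituted carbon at oxygen path, 8.0 kcal/mol, are about the same.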